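On the board we have `Clc1ccc([CH:1]=[N+:5]=[N-:8])cc1.FC(F)(F)OC[C:2]#[CH:4]>>FC(F)(F)OC[C:2]1=[CH:4][N:8]=[N:5][C@@H:1]1c1ccc(Cl)cc1`. The forecaster reasoned that the diazo carbon C1 would be the nucleophilic end of the dipole, with its highest occupied orbital largest there. The step drawn here, read from left to right, is a 1,3-dipolar cycloaddition of a diazo compound to an alkyne. Partner A is `[N-:8]=[N+:5]=[CH:1]c1ccc(Cl)cc1`, which bears C1, N5 and N8, and partner B is `[CH:4]#[C:2]COC(F)(F)F`, which bears C2 and C4. We read the drawing slowly: C1 bears the para-chlorophenyl group, C2 bears the trifluoromethoxymethyl group, and C4 is the terminal alkyne carbon. Two bonds form, C1-C2 and N8-C4, and the drawn product is a five-membered ring.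

Let us stay with the forecaster a little. The forecaster expected C1-C2 to be the more developed bond at the transition state and N8-C4 to trail. The forecaster judged the alkyne only weakly activated, because its trifluoromethoxymethyl group should withdraw inductively through one saturated carbon. The chlorophenyl group should stabilise the diazo reactant by conjugation, and that should raise the barrier. The para chlorine should slightly reduce the nucleophilicity at C1. Bending both alkyne termini should also cost distortion. The forecaster pictured a concerted but asynchronous passage and guessed a barrier to match. The forecaster expected the leading bond, C1-C2, to be shorter at the transition state than the trailing N8-C4. Both distances should still be far from their final values and the alkyne should keep much of its linearity, so the forecaster concluded that the transition state would be early.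

Now we turn to the calculation. The path has a single stage. Before we write any energy on the board, a convention: unless the sentence names something else, read every energy as free energy (harmonic, 1 atm) at ωB97X-D/def2-TZVP on geometries from B3LYP-D3(BJ)/def2-SVP in the gas phase and every barrier as measured from the complex of the two partners. What does it cost to bring the two partners to the transition state? Looking at the two partners side by side, the electronic distortion energy of partner B at B3LYP-D3(BJ)/def2-SVP in the gas phase, 10.4 kcal/mol, is smaller than that of partner A, 17.0 kcal/mol. And how high is the climb from the complex? Level after level on the same structures (the saddle point and the minima on both sides, from B3LYP-D3(BJ)/def2-SVP), the barrier in free energy (harmonic, 1 atm) above the complex of the two partners in the gas phase reads 18.8 kcal/mol at B3LYP-D3(BJ)/def2-SVP, 22.1 kcal/mol at M06-2X/6-311+G(d,p), 20.6 kcal/mol at M06-2X/6-31G(d), 23.3 kcal/mol at M06-2X/def2-TZVP and 23.3 kcal/mol at ωB97X-D/def2-TZVP. The blind forecast of 21.5 kcal/mol for the barrier in free energy (harmonic, 1 atm) above the complex of the two partners at ωB97X-D/def2-TZVP//B3LYP-D3(BJ)/def2-SVP in the gas phase lies 1.8 kcal/mol under the calculated value and counts as a hit. For the whole step we write down a -41.3 kcal/mol reaction energy in free energy (harmonic, 1 atm) between the minima at the two ends of the path at ωB97X-D/def2-TZVP//B3LYP-D3(BJ)/def2-SVP in the gas phase.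

We come to the geometry of the saddle point. The optimised structure has C1-C2 at 2.26 Å at the transition state. The forecast of 2.20 Å for C1-C2 is 0.06 Å shorter than the calculated value and counts as a hit. On the other forming bond we find N8-C4 at 2.26 Å. The forecast of 2.62 Å for N8-C4 is 0.36 Å longer than the calculated value. The guess that C1-C2 would be shorter than N8-C4 at the transition state does not hold: they come out equally long. The finished ring has C1-C2 at 1.50 Å at the product end of the path and N8-C4 at 1.43 Å.

We need one more convention here: by bond order is meant the Wiberg bond order in the IAO basis, by charge the IAO charge, at B3LYP-D3(BJ)/def2-SVP. On the two new bonds, the bond order of C1-C2 at the transition state, 0.28, and that of N8-C4, 0.28, are about the same. Beside that figure we note a synchronicity of 0.94 at the transition state. Among the bonds that the partners bring along, the computed structure has C1-N5 with a bond order of 1.27 at the transition state, C2-C4 with a bond order of 2.54 and N8-N5 with a bond order of 2.28. We then put each new bond on its scale: C1-C2 has covered 29% of the way to its product bond order, and N8-C4 has covered 25% of the way to its product bond order. On average the two forming bonds stand at 27% of their change in bond order. The blind forecast that the transition state would be early holds: this is an early transition state.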